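`C/[C:8]([CH3:9])=[C:7](\Oc1ccccc1)[CH:5]=[O:2]`

H9-O2 forms and H9-C9 breaks in `C/[C:8]([CH3:9])=[C:7](\Oc1ccccc1)[CH:5]=[O:2]>>C[C:8](=[CH2:9])/[C:7](Oc1ccccc1)=[CH:5]\[OH:2]`. As drawn, from left to right, this step is a [1,5] sigmatropic shift of hydrogen from a methyl group, cis to the carbonyl group, to the oxygen of an enone or enal, giving a dienol. The reactant carries a carbon-carbon double bond between C8 and C7 and an aldehyde group at C7, with C5 as the carbonyl carbon, O2 as the carbonyl oxygen and one hydrogen on C5. C7 also bears a phenoxy group, attached through its ether oxygen. C8 bears two methyl groups, and C9 is the carbon of the one that gives up H9. That atom passes from C9 to O2. H9-C9 breaks, and C9 becomes the methylene end of the product. H9-O2 is the new bond, and it makes O2 the hydroxyl oxygen on C5. C9-C8 rises to a double bond. C8-C7 drops to a single bond. C7-C5 rises to a double bond. C5-O2 drops to a single bond. In the product, the hydroxyl group and the phenoxy group stand on the two carbons of the C7-C5 double bond, on C5 and C7 respectively. A barrier is counted from the reactant at its lowest located minimum; the level is B3LYP-D3(BJ)/def2-SVP throughout, and the kind of energy is electronic; the geometries are those optimised in the gas phase, and a solvent model enters by single-point energies on them. This step has a barrier of 29.3 kcal/mol in the gas phase and one of 30.0 kcal/mol in a conductor-like polarizable continuum model of acetonitrile, and the shift is +0.7 kcal/mol. Among the steps counted for the class, 169 in all, the barrier shifts by a median of +1.1 kcal/mol, in eight of ten steps by +0.7 kcal/mol to +1.5 kcal/mol; this step, itself counted, lies at the lower edge of that span. If a further step of this class is in question, the barrier in the gas phase plus 1.1 kcal/mol serves as the estimate of the one in the conductor-like model of acetonitrile, plus or minus 0.4 kcal/mol (so far does the span reach from its median); the margin is as wide as the shift scatters in the class and says nothing of a model's accuracy. Worked through for this step, 29.3 kcal/mol plus 1.1 kcal/mol equals 30.4 kcal/mol, and the calculation in the conductor-like model of acetonitrile has 30.0 kcal/mol, a distance of 0.4 kcal/mol, inside the margin; without the 1.1 kcal/mol of the rule the gap is 0.7 kcal/mol.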